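`C[C@:9]1(c2ccccc2)[CH2:5][CH:4]=[N:8]1>>C/[C:9](c1ccccc1)=[N:8]/[CH:4]=[CH2:5]`

`CO[C@@:9]1(C)[CH2:5][CH:4]=[N:8]1>>CO/[C:9](C)=[N:8]\[CH:4]=[CH2:5]`

As drawn, from left to right, either reaction is a four-electron ring opening of a 1-azetine.

Common to the phenyl member and the methoxy member is the reactant's ring, which has four atoms: three carbons and one nitrogen. Going round it, the atoms are C9, C5, C4 and N8, and the drawn double bond joins C4 to N8. C5 is a methylene carbon, C4 carries one hydrogen, and C9 carries a methyl group in both reactants. In each reaction one bond breaks, C5-C9, and no bond forms between atoms that were unconnected, so the ring opens. In the same step C5-C4 rises to a double bond, N8-C9 rises to a double bond, and C4-N8 drops to a single bond. The one group that is changed stands directly on C9: a phenyl ring in the phenyl member, attached through carbon, and a methoxy group in the methoxy member, attached through oxygen. C9 is therefore an atom that loses a bond to C5, and the changed group sits on a reacting atom. Each product is an open chain in which a terminal methylene, C5, is joined through C4 to N8, and N8 is joined to C9, which keeps its methyl group and the changed group.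

One set of geometries, from B3LYP-D3(BJ)/def2-SVP, serves both levels; a barrier means, for both members, the height above the reactant at its lowest located minimum; gaps of 1.0 kcal/mol or less are left uncalled; the numbers compared are electronic energies in the gas phase.

At B3LYP/def2-SVP the calculation gives 33.2 kcal/mol for the phenyl member and 31.2 kcal/mol for the methoxy member, a gap of 2.0 kcal/mol with the methoxy member as the lower.

The phenyl member's barrier stands at 32.9 kcal/mol and the methoxy member's at 30.7 kcal/mol at B3LYP-D3(BJ)/def2-SVP; the gap is 2.2 kcal/mol, and the lower barrier is the methoxy member's.

With the change of level the phenyl member's barrier moves by -0.3 kcal/mol and the methoxy member's by -0.5 kcal/mol; taken as the methoxy member's barrier less the phenyl member's, the gap is -2.0 kcal/mol at B3LYP/def2-SVP and -2.2 kcal/mol at B3LYP-D3(BJ)/def2-SVP, a move of 0.2 kcal/mol.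

For the 399 pairs counted in this class, which 336 reactions make up, by size, the median move is 0.3 kcal/mol for a barrier and 0.2 kcal/mol for a gap, and eight gaps of ten move by 0.8 kcal/mol or less; 266 of the pairs have a gap that is called at B3LYP/def2-SVP: at B3LYP-D3(BJ)/def2-SVP the order is kept in 254 of these, turned round in none and too close to call in 12; the count takes in this pair too.

If a further pair of this class is in question, the estimate of the gap at B3LYP-D3(BJ)/def2-SVP is the gap at B3LYP/def2-SVP, to within 0.8 kcal/mol in eight cases of ten; against a gap's 0.2 kcal/mol, a barrier's own median move is 0.3 kcal/mol: more, but not twice as much; these numbers leave aside how near either level comes to the truth.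

This pair's gap moves by 0.2 kcal/mol, within the allowance of 0.8 kcal/mol; the pair's order holds: the methoxy member has the lower barrier at B3LYP/def2-SVP and at B3LYP-D3(BJ)/def2-SVP.

How often such an estimate holds was counted on some computed cases of the class; for further cases it may hold less often.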